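Start with the groups on the reacting atoms in `C/[N:5]=[N+:9](\C)[N-:4]C(=O)C(F)(F)F.[CH2:2]=[CH2:6]>>C[N:5]1[N:9](C)[N:4](C(=O)C(F)(F)F)[CH2:6][CH2:2]1`. The step drawn here, read from left to right, is a 1,3-dipolar cycloaddition of an azimine to an alkene. What do you find on the three nitrogens of `C/[N:5]=[N+:9](\C)[N-:4]C(=O)C(F)(F)F`? N5 carries a methyl group and is double-bonded to N9, which has the formal positive charge and a methyl group of its own. N4 has the formal negative charge, and it is joined to N9 and to the carbonyl carbon of a trifluoroacetyl group. And the other molecule, `[CH2:2]=[CH2:6]`? That is ethene: you see C2 and C6 double-bonded to each other, with two hydrogens on each carbon and no further group. Now look at the product side, `C[N:5]1[N:9](C)[N:4](C(=O)C(F)(F)F)[CH2:6][CH2:2]1`, a single neutral molecule built on a ring of three nitrogens and two methylene carbons. What is new there? Two bonds: N5-C2 forms, and N4-C6 forms. Which atoms make up the ring, if you walk around it? N5, N9, N4, C6 and C2, five in all. What is gone? The double bond N5-N9 drops to a single bond, and the double bond C2-C6 drops to a single bond. The two formal charges of the azimine are gone as well. The comparison is of electronic energies in the gas phase; one set of geometries, optimised at B3LYP-D3(BJ)/def2-SVP, serves both levels; each reaction energy is taken between the separate, relaxed molecules of the two sides. At B3LYP/def2-SVP this step's reaction energy is -39.1 kcal/mol; at B3LYP-D3(BJ)/def2-SVP it is -45.9 kcal/mol: a shift of -6.8 kcal/mol. Among the 232 steps counted for this class, the median shift is -9.4 kcal/mol and eight of ten fall between -10.9 kcal/mol and -7.8 kcal/mol; this step is among those counted and lies over that span. For a further step in this class, the class's rule gives that step's reaction energy at B3LYP-D3(BJ)/def2-SVP as the one at B3LYP/def2-SVP less 9.4 kcal/mol, with a margin of 1.6 kcal/mol, as far as that span reaches from the median; that margin is on the change of level alone. Worked on this step, -39.1 kcal/mol less 9.4 kcal/mol makes -48.5 kcal/mol, where B3LYP-D3(BJ)/def2-SVP gives -45.9 kcal/mol, a gap of 2.6 kcal/mol, outside the margin.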